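`C[C@@H]1CC[CH2:5][N:7]([CH2:2]1)[C:3]([c:6]1[cH:4]cc(Nc2ccc(cc2)Cl)cc1)=[O:1]`

Start with the rings: a piperidine carrying a methyl group, and a pair of benzene rings linked through an amine nitrogen, with chlorine on the outer ring, opposite that link. The inner benzene ring reaches the piperidine through the carbonyl carbon C3, bonded to ring atom C6 on one side and to the piperidine nitrogen N7 on the other.

`C[C@@H]1CC[CH2:5][N:7]([CH2:2]1)[C:3]([c:6]1[cH:4]cc(Nc2ccc(cc2)Cl)cc1)=[O:1]`

You asked what happens when C3-N7 turns, and that bond is the moving part. No bond forms or breaks: this is a rotation about the carbon-nitrogen bond in a tertiary amide. A word on the origin of the figures. Both geometries and energies stem from OrbMol v2 (a neural network potential).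

The forecaster read C3-N7 as an amide bond with partial double character and took the barrier to be mainly the price of stopping the donation from N7 into the carbonyl at C3. The forecaster saw the arms C2 and C5 as making N7 a good donor, yet also judged that one arm had to sit against the aryl ring, which strained the minimum and lowered the barrier compared with a simple small amide. The aryl ring, twisted in the minimum, was thought able to conjugate better with the carbonyl once N7 stopped donating, and the para anilino nitrogen was seen pushing electron density through the ring in competition with N7, taking a little more off the barrier. At the transition state the forecaster pictured the piperidine ring standing roughly perpendicular to the amide plane, with N7 pyramidal and its lone pair near the carbonyl plane. The distant methyl group was judged to matter little, leaving the two rotamers almost equal in energy. With nothing around the molecule to favour the polar planar form, the barrier was expected to come out lower than in polar media. The bond itself was expected to stretch at the transition state as it lost its double-bond character.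

Here is what the calculation found. The side of O1 is held by C5 in the first minimum and by C2 in the second minimum. The torsion angle O1-C3-N7-C5 runs from about 0° in the first minimum to 64° at the saddle point and to about 150° in the second minimum. In the first minimum the torsion O1-C3-N7-C2 is about -150°, at the saddle point -64°, in the second minimum about 0°. At the saddle point both groups on N7 lean toward O1, one on each face of the carbonyl plane. C3-N7 passes from 1.37 Å through 1.44 Å at the saddle to 1.37 Å. The guess of 1.45 Å for the axis at the saddle point was 0.01 Å too long. At the transition state the total of the bond angles around N7 comes to about 340°; it is 353° in the first minimum and 353° in the second minimum. A turn about C3-C6 comes with the motion, and the tilt about C3-C6, counted from flat, moves from about 40° through about 0° in the transition structure to about 45°. C3-C6 passes from 1.50 Å in the first minimum to 1.48 Å at the saddle point and to 1.50 Å in the second minimum.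

The scale is gas-phase electronic energy, from the starting minimum. From the first minimum the molecule faces a climb of 12.9 kcal/mol to the saddle point. The path was followed from a single starting conformer. The guess of 13.5 kcal/mol for the barrier came out 0.6 kcal/mol too high. The potential approximates ωB97M-V/def2-TZVPD. The end minus the start is 0.1 kcal/mol, too little to call one the lower. Only one of the two ways over the top was calculated.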